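Study notes, groups on the reacting atoms, read off the drawing of `Fc1ccc([C:2](=[CH2:6])[N-:3][N+:1]#[C:4]c2ccccc2)cc1>>Fc1ccc([C:2]2=[N:3][N:1]=[C:4](c3ccccc3)[CH2:6]2)cc1`: a para-fluorophenyl ring on C2, a plain phenyl ring on C4, two hydrogens on C6, and nothing on N3 or N1 beyond their neighbours in the chain. As drawn, from left to right, this step is a 1,5-electrocyclisation of an N-vinyl nitrile imine. Left side: the reactant is an open chain of five atoms, running C6, C2, N3, N1, C4, with the phenyl ring at the C4 end and a methylene end at C6. C6 is double-bonded to C2, C2 is singly bonded to N3, N3 is singly bonded to N1, and N1 is triple-bonded to C4. N3 carries a formal minus charge and N1 a formal plus charge, so the two charges sit on neighbouring nitrogens and the molecule is neutral overall. Right side: the product is a neutral ring of five atoms with no formal charges, made of those same five atoms, and its two nitrogens are adjacent. The one new bond is C4-C6, which joins the two ends of the chain and closes the ring. No bond is gone outright on the product side. N3-C2 rises to a double bond and C2-C6 drops to a single bond. C4-N1 is drawn triple on the left and double on the right. C4 had two neighbours in the reactant, N1 and its phenyl ring, and has C6 as a third in the product. C6 is now the ring's methylene carbon, bonded to both C2 and C4. Reaction energies are differences between the reactant and the product, each at its lowest located minimum; the energies are electronic, in the gas phase; one set of geometries, optimised at B3LYP-D3(BJ)/def2-SVP, serves both levels. For this step the calculation gives a reaction energy of -42.4 kcal/mol at B3LYP-D3(BJ)/def2-SVP and of -52.7 kcal/mol at ωB97M-V/def2-TZVP: a shift of -10.3 kcal/mol. In this class, with 133 steps counted, shifts run from -12.4 kcal/mol to -10.3 kcal/mol in eight cases of ten, with a median of -11.2 kcal/mol; this step is among those counted and lies at the upper end of that span. For a further step in this class, the class's rule gives its reaction energy at ωB97M-V/def2-TZVP as the one at B3LYP-D3(BJ)/def2-SVP less 11.2 kcal/mol; the margin is 1.2 kcal/mol, as far as that span reaches from the median; the margin is on the shift between the two levels alone, not on how accurate either level is. This step by the rule: -42.4 kcal/mol less 11.2 kcal/mol comes to -53.6 kcal/mol; the calculation at ωB97M-V/def2-TZVP has -52.7 kcal/mol, a gap of 0.9 kcal/mol, inside the margin.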